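Study note, straight from the drawing: `CCC(=O)[C:2]1=[CH:8][CH2:4][C:9]1=O>>CCC(=O)[C:2]([CH:8]=[CH2:4])=[C:9]=O`. C2 carries a propanoyl group, C9 carries the ring carbonyl oxygen, C8 has one hydrogen, and C4 is a methylene carbon with two hydrogens. The step drawn here, read from left to right, is an electrocyclic ring opening of a cyclobutenone to a vinylketene. On the left stands one four-membered ring holding a ketone, with a second ketone in the side chain. On the right there is no ring: an open chain with a ketene unit and a vinyl group, and the side-chain ketone beside them. C9-C4 breaks, and it is the one bond drawn as gone. No pair of atoms gets a bond that it lacked on the left. C2-C8 drops to a single bond. C8-C4 rises to a double bond, and C4 is the methylene end of the vinyl group. C9-C2 rises to a double bond, and C9 is the central carbon of the ketene, with C2 as its substituted end. Both reaction energies are taken between the reactant and the product, each at its lowest located minimum, the reactant side's energy being taken off the product side's; the class is one in which one molecule becomes another; everything here is at B3LYP-D3(BJ)/def2-SVP in the gas phase, the geometries and harmonic frequencies too; each species counts as an ideal gas at 1 atm, 298.15 K. This step's reaction energy: -8.5 kcal/mol in electronic energy, -9.6 kcal/mol in free energy; the correction is -1.1 kcal/mol. -1.0 kcal/mol is the entropy term by itself: with the count of molecules unchanged, translation carries over and rotation nearly so; the remaining -0.1 kcal/mol of the correction comes from zero-point energy and thermal enthalpy. Taking every class together, over 14,077 computed steps in which one molecule becomes another, none larger than 26 non-hydrogen atoms, around a median of 0.0 kcal/mol, four in five of the corrections lie from -1.7 kcal/mol to +2.8 kcal/mol; without a class to go by, the estimate is the electronic reaction energy itself, give or take 2.8 kcal/mol. -1.8 kcal/mol is the median correction of 919 counted steps of this one class; four in five of them lie from -2.7 kcal/mol to -0.9 kcal/mol; the step told here stands inside that range. The class's rule gives a further step's reaction energy in free energy as its electronic reaction energy less 1.8 kcal/mol, give or take 0.9 kcal/mol (how far that range reaches from its median); what the margin covers is the correction's spread, not the error of a reaction energy. On this step the coarser rule adds nothing: -8.5 kcal/mol against -9.6 kcal/mol computed, 1.1 kcal/mol apart, inside the coarser rule's margin of 2.8 kcal/mol. With the class known, -8.5 kcal/mol less 1.8 kcal/mol comes to -10.3 kcal/mol, which leaves 0.7 kcal/mol to the computed -9.6 kcal/mol, inside the class's margin of 0.9 kcal/mol; of the two the class's rule lands nearer.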